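The methyl member is `CC(C)O[C:9](=[O:6])[CH:7]=[C:10]=[O:3].C[C:4]#[CH:2]>>CC(C)O[c:9]1[o:6][cH:2][c:4](C)[c:10](=[O:3])[cH:7]1`, and the trifluoromethyl member is `CC(C)O[C:9](=[O:6])[CH:7]=[C:10]=[O:3].FC(F)(F)[C:4]#[CH:2]>>CC(C)O[c:9]1[o:6][cH:2][c:4](C(F)(F)F)[c:10](=[O:3])[cH:7]1`. Taken from left to right as drawn, each of the two reactions is a [4+2] cycloaddition of an alpha-oxoketene with an alkyne to a 4H-pyran-4-one.

Both the methyl member and the trifluoromethyl member have the same alpha-oxoketene on the left-hand side, an isopropyl ester. In it, C9 carries the isopropoxy group and the carbonyl oxygen O6. C9 is bonded to C7, C7 is double-bonded to C10, and C10 is double-bonded to O3. Also on the left-hand side stands a terminal alkyne, with a hydrogen on C2 and the group that varies on C4.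

The right-hand side of each reaction is one molecule with a six-membered ring. Reading round that ring gives O6, C2, C4, C10, C7 and C9, with O3 as the ketone oxygen on C10. Two bonds form, the same in both members: O6-C2 and C10-C4. As drawn, no bond is lost outright. O6-C9 drops to a single bond, and so does C7-C10. C9-C7 rises to a double bond. C2-C4 is a triple bond on the left-hand side and a double bond on the right-hand side.

The one group changed is the one on C4: a methyl group in the methyl member, a trifluoromethyl group in the trifluoromethyl member. It sits on C4 on both sides, and C4 is one end of the new C10-C4 bond and of C2-C4.

Reaction energies are ranked with their signs, the more negative being the lower, and not ranked at 1.0 kcal/mol or less apart; neither the kind of energy nor the medium changes: each number is an electronic reaction energy in the gas phase; right-hand side less left-hand side, taken between the separate, relaxed molecules of the two sides: that is either member's reaction energy; the same structures, those optimised at B3LYP-D3(BJ)/def2-SVP, are used at both levels. The reaction energies at B3LYP-D3(BJ)/def2-SVP are -48.1 kcal/mol (the methyl member) and -53.8 kcal/mol (the trifluoromethyl member); the two differ by 5.7 kcal/mol, with the trifluoromethyl member the lower. The methyl member's reaction energy at B3LYP-D3(BJ)/def2-TZVP amounts to -40.7 kcal/mol, the trifluoromethyl member's to -45.4 kcal/mol; the trifluoromethyl member's reaction energy is the lower of the two, by 4.7 kcal/mol. The difference, the trifluoromethyl member's reaction energy less the methyl member's, is itself a reaction energy: that of a formal exchange, the trifluoromethyl member's reaction run forwards and the methyl member's run backwards. As the level changes, the methyl member's reaction energy shifts by +7.4 kcal/mol, the trifluoromethyl member's by +8.4 kcal/mol; that takes the difference from -5.7 kcal/mol to -4.7 kcal/mol: a change of 1.0 kcal/mol. For 335 counted pairs from 231 reactions of the class, the median shift of a reaction energy is 7.8 kcal/mol in size, the median change of a difference 0.3 kcal/mol; eight in ten differences change by 0.7 kcal/mol or less; a lower member is named at B3LYP-D3(BJ)/def2-SVP in 218 pairs; at B3LYP-D3(BJ)/def2-TZVP that member stays lower in 211, gives way in none, and the call is too close in 7; this pair was itself counted for the class. On a further pair from this class, take the difference as it stands at B3LYP-D3(BJ)/def2-SVP and use that value at B3LYP-D3(BJ)/def2-TZVP: eight pairs out of ten stay within 0.7 kcal/mol; in 211 of the 218 ranked pairs the lower member stays the same; single reaction energies are shifted at least twice as much, 7.8 kcal/mol against 0.3 kcal/mol in the median; agreement between the two settings is counted; the accuracy of either level is a separate matter. Held against that rule, this pair's difference changes by 1.0 kcal/mol, outside the rule's 0.7 kcal/mol; at B3LYP-D3(BJ)/def2-SVP as at B3LYP-D3(BJ)/def2-TZVP, the lower reaction energy belongs to the trifluoromethyl member.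

How often such an estimate holds was counted on some computed cases of the class; for further cases it may hold less often.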